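A formyl group and a carboxyl group sit on one nitrogen in `O=[C:2](O)[NH:9][CH:5]=[O:3]>>[H]/[N:9]=[CH:5]/[O:3][C:2](=O)O`. A class here gathers steps in which the same bonds change; in this step a carbon-oxygen bond forms, a carbon-nitrogen bond breaks, a carbon-nitrogen single bond becomes a double bond and a carbon-oxygen double bond becomes a single bond; its fellow members are steps that start from one molecule, from two public data sets, recomputed here. In the steps of one class the same bonds change and the same ones share an atom; the members have at most 10 non-hydrogen atoms.

What does each reacting atom bear in the reactant? C2 is the carboxyl carbon: it carries a carbonyl oxygen and a hydroxyl group, and its third bond runs to N9. N9 bears one hydrogen and is bonded to both C2 and C5. C5 is the formyl carbon, with one hydrogen and a double bond to O3, the formyl oxygen.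

How far apart do C2 and O3 stand as drawn? They share no bond, and N9 and C5 lie between them along the chain.

Which bonds change between these atoms? C2-O3 forms and N9-C2 breaks. N9-C5 rises to a double bond, and C5-O3 drops to a single bond.

What shape do the reacting atoms take at the saddle point? There C2, N9, C5 and O3 form a ring of four atoms.

What is new in the product? O3 now bridges C5 and C2, so C2 bears three oxygens, and N9, with its hydrogen, is an imine nitrogen double-bonded to C5.

The geometries come from B3LYP-D3(BJ)/def2-SVP; the barriers, electronic energies in the gas phase, count from the minimum at the reactant end of the path.

From B3LYP/def2-SVP to B3LYP-D3(BJ)/def2-SVP this step's barrier goes from 48.2 kcal/mol to 48.3 kcal/mol: by +0.1 kcal/mol. The class's own record, 122 steps computed alike: a median move of +0.3 kcal/mol, eight of ten from -0.5 kcal/mol to +1.0 kcal/mol: this step lies inside that span. A small median move, +0.3 kcal/mol: the allowance is what to mind; what carries over to a next step computed alike is the barrier at B3LYP/def2-SVP plus the class's median, with an allowance of 0.8 kcal/mol, as an estimate of the barrier at B3LYP-D3(BJ)/def2-SVP: in the class itself that held for eight of ten or more of the steps. With nothing added this step's barriers at B3LYP/def2-SVP and at B3LYP-D3(BJ)/def2-SVP lie 0.1 kcal/mol apart; with the median added the sum reads 48.5 kcal/mol and misses by 0.2 kcal/mol: within the allowance; here the barrier at B3LYP/def2-SVP taken as it is lies nearer than the sum. This step is itself among the 122 steps counted.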